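Let us start with what sits on the reacting atoms as drawn. On the board we have `C[C:2](C)=[N+:3]=[N-:9]`, where C2 carries two methyl groups and is joined to N3, and N3 in turn to the terminal nitrogen N9. Beside it stands the alkyne `Fc1cc(F)cc(C[C:1]#[CH:7])c1`. Its triple bond runs between C1 and C7. C7 bears one hydrogen, and C1 bears a methylene that links it to a difluorophenyl ring. The two fluorines sit on that ring, and the methylene separates the ring from C1.

Each end of the chain C2, N3, N9 can meet either end of the triple bond, and that gives a fork with two branches. On one branch we draw `C[C:2](C)=[N+:3]=[N-:9].Fc1cc(F)cc(C[C:1]#[CH:7])c1>>C[C:2]1(C)[N:3]=[N:9][CH:7]=[C:1]1Cc1cc(F)cc(F)c1`: C2-C1 forms and N9-C7 forms. We call this the substituted carbon at carbon path: C1, the carbon with the methylene, ends up bonded to the carbon C2. On the other branch we draw `C[C:2](C)=[N+:3]=[N-:9].Fc1cc(F)cc(C[C:1]#[CH:7])c1>>C[C:2]1(C)[N:3]=[N:9][C:1](Cc2cc(F)cc(F)c2)=[CH:7]1`: C2-C7 forms and N9-C1 forms. This is the substituted carbon at nitrogen path: C1 ends up bonded to the nitrogen N9. Both paths make two new bonds and close a five-membered ring of C1, C2, C7, N3 and N9, and in both drawings C2-N3 drops to a single bond and C1-C7 drops to a double bond. In `C[C:2]1(C)[N:3]=[N:9][CH:7]=[C:1]1Cc1cc(F)cc(F)c1`, C1 stands next to C2 in the ring; in `C[C:2]1(C)[CH:7]=[C:1](Cc2cc(F)cc(F)c2)[N:9]=[N:3]1`, C1 stands next to N9, and C7 next to C2.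

What would a forecaster expect from these structures alone? The forecaster reasoned that the two methyl groups would make C2 a still stronger nucleophilic end. It reasoned that the benzyl arm would have only a weak electronic say on the triple bond. The forecaster expected that C2 would reach for the terminal carbon C7 while N9 would take C1. Bonding C2 to C1 would force the methyl groups and the benzyl methylene into close contact. Sending C2 to C7 would place the benzyl group next to the slim N9. The forecaster expected that the substituted carbon at nitrogen path would have the lower barrier. The forecaster thought that the electronic bias alone would be small and that the close contact on the other path would widen the gap between the two barriers.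

Throughout, energies are given in electronic energy at ωB97M-V/def2-TZVP//B3LYP-D3(BJ)/def2-SVP in the gas phase and a barrier is counted from the separated molecules, unless something else is named. The blind forecast that the substituted carbon at nitrogen path would have the lower barrier holds: the barrier in electronic energy above the separated molecules at ωB97M-V/def2-TZVP//B3LYP-D3(BJ)/def2-SVP in the gas phase on the substituted carbon at carbon path, 12.7 kcal/mol, is higher than that on the substituted carbon at nitrogen path, 11.4 kcal/mol. As to the size of the separation, the blind forecast of 2.5 kcal/mol for the gap by which the substituted carbon at nitrogen path would lie below the other, both barriers taken in electronic energy above the separated molecules at ωB97M-V/def2-TZVP//B3LYP-D3(BJ)/def2-SVP in the gas phase, came out 1.2 kcal/mol too large, which counts as a hit.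

With the barriers on the board, we walk each path to its saddle point, where the reacting atoms form a ring of five atoms on either path. The bond orders are of Wiberg's kind, in the IAO basis, at B3LYP-D3(BJ)/def2-SVP. On the substituted carbon at carbon path the optimised structure shows lengths of 2.32 Å for C2-C1 and 2.27 Å for N9-C7 at the transition state of the substituted carbon at carbon path. C2-C1 has covered 28% of the way to its product bond order, and N9-C7 has covered 24% of the way to its product bond order. Turning to the substituted carbon at nitrogen path, we read lengths of 2.24 Å for C2-C7 and 2.37 Å for N9-C1 at the transition state of the substituted carbon at nitrogen path. C2-C7 has covered 29% of the way to its product bond order, and N9-C1 has covered 21% of the way to its product bond order. Where do these two saddle points stand along their paths? The transition state is early in both paths.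

Now we set the two paths side by side. In the calculation, the barrier in electronic energy above the separated molecules at ωB97M-V/def2-TZVP//B3LYP-D3(BJ)/def2-SVP in the gas phase of the substituted carbon at nitrogen path lies 1.3 kcal/mol below that of the substituted carbon at carbon path. The substituted carbon at nitrogen path is favoured over the substituted carbon at carbon path, of the paths computed. We also put up the second pair of barriers: the barrier in electronic energy above the separated molecules at B3LYP-D3(BJ)/def2-SVP in the gas phase on the substituted carbon at carbon path, 9.5 kcal/mol, and that on the substituted carbon at nitrogen path, 8.7 kcal/mol, are about the same. And the two products? The reaction energy in electronic energy between the separate, relaxed molecules of the two sides at ωB97M-V/def2-TZVP//B3LYP-D3(BJ)/def2-SVP in the gas phase on the substituted carbon at carbon path, -60.6 kcal/mol, and that on the substituted carbon at nitrogen path, -60.8 kcal/mol, are about the same.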